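At the reactant end of the path, before any bond has started to change, the two partners are separate molecules: the azimine `C/N=[N+](\C)[N-]C(=O)OC` and the alkyne `CC#CC(F)(F)F`. With labels on the reacting atoms, the step as drawn is `COC(=O)[N-:4]/[N+:2](C)=[N:6]/C.C[C:5]#[C:8]C(F)(F)F>>COC(=O)[N:4]1[N:2](C)[N:6](C)[C:8](C(F)(F)F)=[C:5]1C`. The step drawn here, read from left to right, is a 1,3-dipolar cycloaddition of an azimine to an alkyne.

Take the azimine. Its chain of three nitrogen atoms runs N4, N2, N6. N4 carries the formal negative charge and a methoxycarbonyl group, bonded to it through the carbonyl carbon. N2, the middle atom of the chain, carries the formal positive charge and a methyl group. N6 carries a methyl group of its own and is joined to N2 by the double bond of the drawing. The two ends of the chain differ as drawn: N4 bears the methoxycarbonyl group, N6 a methyl group.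

The alkyne has its triple bond between C5 and C8. C5 bears a methyl group, and C8 bears a trifluoromethyl group. Its two ends differ as well.

Two bonds form in this step, each joining an end of the nitrogen chain to an end of the alkyne. N6-C8 is a new bond between the nitrogen with the methyl group and the carbon with the trifluoromethyl group. N4-C5 is a new bond between the nitrogen with the methoxycarbonyl group and the carbon with the methyl group. No bond breaks outright in the drawn step. N6-N2 drops to a single bond. C8-C5 is drawn as a triple bond in the alkyne and as a double bond in the product.

The product `COC(=O)[N:4]1[C:5](C)=[C:8](C(F)(F)F)[N:6](C)[N:2]1C` holds a five-membered ring of three nitrogen atoms and two carbon atoms, and it carries no formal charges. Each atom of the new ring keeps the group it bore in the reactants: the methoxycarbonyl group on N4, methyl groups on N2, N6 and C5, the trifluoromethyl group on C8. In the ring, C5 is bonded to N4 and C8 to N6, and C5 and C8 are joined by the double bond. The path of this step leads from the two partners through its saddle point to that ring. A bond's progress is the share made of its change in Wiberg bond order from end to end of the path; the energies, electronic, in the gas phase, at B3LYP-D3(BJ)/def2-SVP, count from the complex of the two partners. The barrier comes to 15.6 kcal/mol, the reaction energy to -47.3 kcal/mol. At the saddle point N6-C8 measures 2.16 Å (bond order 0.32) and N4-C5 measures 2.16 Å (bond order 0.31). At the saddle point the two forming bonds have come 30% of their way on the mean; its class, 158 steps computed alike, has a median of 30%, with eight of ten from 28% to 32%: this step lies inside that span. These steps split at their median reaction energy, -51.5 kcal/mol: the more downhill half has its saddle points at a median of 29%, the other half at 30%: within a point of each other: in this class the two halves do not part; this step is of the less downhill half. Three classes, computed alike and ordered by their median reaction energies, each with that median and, behind it, the median of how far the bonds have come at its saddle points: this step's class, 158 steps: -51.5 kcal/mol, 30%; a loss of carbon dioxide from a beta-lactone ([2+2] cycloreversion to an alkene), 142 steps: -14.7 kcal/mol, 59%; a loss of dihydrogen from a cyclohexa-1,4-diene to an arene, 45 steps: -3.4 kcal/mol, 47%. A next step of this step's class has 2 points to allow for around the class's median: eight of ten or more of its steps keep within that.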